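How far along its path does the saddle point of this step lie, and how does that stand among the steps of its class?

Start at the reactant end of the path, where nothing has changed yet, and read the structures. The reaction as drawn is `C[C:8]#[N+:7][N-:9][C:1](F)=[CH2:3]>>C[C:8]1=[N:7][N:9]=[C:1](F)[CH2:3]1`. The step drawn here, read from left to right, is a 1,5-electrocyclisation of an N-vinyl nitrile imine.

Take the reactant, `[CH2:3]=[C:1](F)[N-:9][N+:7]#[C:8]C`, atom by atom. Five atoms form the chain that reacts, in this order: C8, N7, N9, C1, C3. C8 is joined to N7 by a triple bond, and N7 carries a formal positive charge. N9 is bonded to N7 and to C1, and it carries a formal negative charge. C1 is joined to C3 by a double bond. Now look at what these atoms bear. C8 bears a methyl group. C1 bears a fluorine atom. C3 is a methylene end with two hydrogens. N7 and N9 bear no group of their own: each is bonded only to its neighbours in the chain.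

C8 and C3 are the two ends of the chain, so a bond between them closes a ring. The product is `C[C:8]1=[N:7][N:9]=[C:1](F)[CH2:3]1`. Its ring has five atoms: walk round it from C8 to N7, N9, C1, C3 and back to C8. Neither nitrogen carries a formal charge in this structure.

Now compare the two drawings bond by bond. C8-C3 forms: it is the one new bond of the step, and it closes the ring. C1-C3 drops to a single bond. N9-C1 rises to a double bond. C8-N7 goes from the triple bond of the reactant to the double bond of the product. Nothing in the chain is cut, so every atom keeps the neighbours it had, and the ends of the chain gain each other as neighbours.

Count the drawn lines as a check. C8 trades one of its lines to N7 for a line to C3. C1 trades one of its lines to C3 for a line to N9. N7 ends with two lines to C8 and one to N9. N9 ends with one line to N7 and two to C1. The methyl group stays on C8 and the fluorine atom stays on C1, while C3 now stands in the ring between C1 and C8, with its two hydrogens.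

The calculation followed the path from the saddle point down to both of these structures.

A bond's progress is the share made of its change in Wiberg bond order from end to end of the path; the energies, electronic, in the gas phase, at B3LYP-D3(BJ)/def2-SVP, count from the minimum at the reactant end of the path. 18.6 kcal/mol is the barrier, -36.9 kcal/mol the reaction energy. At the saddle point C8-C3 measures 2.42 Å (bond order 0.33). At the saddle point the forming bond has come 27% of its way; its class, 104 steps computed alike, has a median of 26%, with eight of ten from 25% to 28%: this step lies at the upper edge of that span, within a point of its end. Cut in two at their median reaction energy, -39.9 kcal/mol, these steps stand so: the more downhill half has its saddle points at a median of 26%, the other half at 27%: within a point of each other: in this class the two halves do not part; this step is of the less downhill half. Three classes, computed alike and ordered by their median reaction energies, each with that median and, behind it, the median of how far the bonds have come at its saddle points: this step's class, 104 steps: -39.9 kcal/mol, 26%; a 1,3-dipolar cycloaddition of a nitrile sulfide to a carbonyl group, 56 steps: -23.5 kcal/mol, 32%; a [2+2] cycloreversion of a beta-lactam to an alkene and an isocyanate, 36 steps: +13.8 kcal/mol, 66%. Within 2 points of the median of this step's class: there lie eight of ten or more of its steps, and so much a next step of the class has to allow for. This step's reaction energy is better taken from ωB97M-V/def2-TZVP, which on the same geometries gives -47.4 kcal/mol. At ωB97M-V/def2-TZVP the median reaction energy for this step's class would be about -51 kcal/mol in place of -39.9 kcal/mol. At ωB97M-V/def2-TZVP the median reaction energy for the 1,3-dipolar cycloaddition of a nitrile sulfide to a carbonyl group would be about -36 kcal/mol in place of -23.5 kcal/mol.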